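The question is which bonds change in `C[Si](C)(C)O[Si:6]C.C[SiH3:1]>>C[Si](C)(C)O[Si@H:6](C)[SiH2:1]C`, how they change along the path and how high the barrier is. As drawn, Si6 has two bonds, one to a methyl group and one to an oxygen, and that oxygen carries a trimethylsilyl group. Si1 carries a methyl group and three hydrogens, and H1 is one of these. In the product, Si6 bears four groups: the methyl group, the oxygen, Si1 and the former H1. Si6-Si1 forms, Si6-H1 forms and Si1-H1 breaks. As drawn, from left to right, this step is an insertion of a silylene into the Si-H bond of a hydrosilane. The silylene in this step bears a hetero atom on its silicon.

From the structures, H1 should lean into the empty orbital on Si6 at first contact. The forecaster reasoned that the lone pair on Si6 could attack Si1 only after the hydride shift had drained the Si1-H1 bond. It expected Si1-H1 to change before Si6-Si1. The transition state should therefore be early and look like a hydride-bridged complex. Si6-Si1 should then close in a separate second phase, so the path would run in two stages through one transition state. The oxygen should give its lone pair to the empty orbital and weaken Si6 as an electrophile, and the forecaster concluded that the step would need a real barrier.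

The calculation now takes over. Energies are given in electronic energy at B3LYP-D3(BJ)/def2-SVP in the gas phase, unless something else is named, and a barrier is counted from the complex of the two partners. By bond order is meant the Wiberg bond order in the IAO basis, by charge the IAO charge.

The atoms to watch are Si6, Si1 and H1, and at 49% of the stretch of the path in which the bonds change the electronic energy at B3LYP-D3(BJ)/def2-SVP in the gas phase is 8.2 kcal/mol above the complex of the two partners, with Si6-Si1 at 2.62 Å (bond order 0.35), Si6-H1 at 1.96 Å (0.27), Si1-H1 at 1.54 Å (0.68). Where does the transition state lie? The transition state lies at 70% of the stretch of the path in which the bonds change. The blind forecast that the transition state would be early does not hold: the three forming and breaking bonds have made 59% of their change in bond order at the transition state, on average: by that measure (under 40% early, over 60% late) it is central; where it lies on the way, in per cent of the stretch, is another measure.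

How high does the path climb? The calculation gives a barrier in electronic energy above the complex of the two partners at ωB97M-V/def2-TZVP//B3LYP-D3(BJ)/def2-SVP in the gas phase that comes to 10.2 kcal/mol. Beside it stands a barrier in electronic energy above the complex of the two partners at B3LYP-D3(BJ)/def2-SVP in the gas phase that comes to 12.5 kcal/mol. The blind forecast of 8.0 kcal/mol for the barrier in electronic energy above the complex of the two partners at B3LYP-D3(BJ)/def2-SVP in the gas phase came out 4.5 kcal/mol too low.

Do Si1-H1 and Si6-Si1 change together or one after the other? The blind forecast that Si1-H1 would change before Si6-Si1 along the path stays open: the calculation does not settle it. As for the shape of the path, the forecast that the path would run in two stages does not hold: the path has a single stage.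

Turning once more to Si6-Si1, Si6-H1 and Si1-H1, at 74% of the stretch of the path in which the bonds change the electronic energy at B3LYP-D3(BJ)/def2-SVP in the gas phase is 12.2 kcal/mol above the complex of the two partners, with Si6-Si1 at 2.38 Å (bond order 0.71), Si6-H1 at 1.71 Å (0.58), Si1-H1 at 1.77 Å (0.34). At 74% of that stretch the path is not yet at its end: the energy there lies 48.8 kcal/mol above the minimum at the product end of the path. The step has a reaction energy in electronic energy between the minima at the two ends of the path at B3LYP-D3(BJ)/def2-SVP in the gas phase that comes to -36.6 kcal/mol.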